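On the left of the drawn reaction, `COc1ccc(-c2ccc[c:5]([C:3](=O)[N:1]=[N+:6]=[N-:2])c2)cc1>>COc1ccc(-c2ccc[c:5]([N:1]=[C:3]=O)c2)cc1.[N:6]#[N:2]`, a carbonyl azide group stands on the ring carbon C5: C3 is bonded to C5, carries a doubly bonded oxygen, and bears the azide chain through N1. As drawn, from left to right, this step is a Curtius rearrangement.

The reactant, `COc1ccc(-c2ccc[c:5]([C:3](=O)[N:1]=[N+:6]=[N-:2])c2)cc1`, is a biaryl. One benzene ring carries a methoxy group para to the bond between the rings, and the other carries the carbonyl azide group meta to that bond. Both ring neighbours of C5 are carbons bearing hydrogen. The azide chain runs from N1 through N6 to N2, with N1-N6 and N6-N2 drawn as double bonds, a formal positive charge on N6 and a formal negative charge on N2.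

The right side holds two molecules. One is the aryl isocyanate `COc1ccc(-c2ccc[c:5]([N:1]=[C:3]=O)c2)cc1`, in which N1 stands on C5 and C3 lies between N1 and the oxygen, doubly bonded to both. The other is dinitrogen, `[N:6]#[N:2]`, made up of N6 and N2 and free of formal charges.

Between the two sides, C5-N1 forms as the one new bond, while C5-C3 and N1-N6 break. C3-N1, a single bond on the left, rises to a double bond. N6-N2 is drawn double on the left and triple on the right. The neighbours of N1 are C3 and N6 in the reactant, C5 and C3 in the isocyanate.

Both levels are run on one set of geometries, from B3LYP-D3(BJ)/def2-SVP; each reaction energy is taken between the separate, relaxed molecules of the two sides; the comparison is of electronic energies in the gas phase. The reaction energy of this step is -46.9 kcal/mol at B3LYP/def2-SVP, -43.8 kcal/mol at B3LYP-D3(BJ)/def2-SVP, a shift of +3.1 kcal/mol. Over 224 counted steps of this class, the shift has a median of +3.2 kcal/mol, eight of ten from +2.4 kcal/mol to +3.8 kcal/mol; this step, one of those counted, lies inside that span. For a further step of this class, the estimate of the reaction energy at B3LYP-D3(BJ)/def2-SVP is the value at B3LYP/def2-SVP plus 3.2 kcal/mol, with a margin of 0.8 kcal/mol (how far the span above reaches from its median); that margin is on the change of level alone. For this step the rule yields -46.9 kcal/mol plus 3.2 kcal/mol, that is -43.7 kcal/mol, against -43.8 kcal/mol at B3LYP-D3(BJ)/def2-SVP; 0.1 kcal/mol apart, inside the margin. This step's reaction energy is better taken from ωB97M-V/def2-TZVP, which on the same geometries gives -53.0 kcal/mol.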